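Notes to self on this closure. The forecaster could see the structures, the bonds that change, the level and the medium. What it could not see was any number from the calculation: no energy, no length, no bond order, no charge. The step as drawn is `C/[C:5]([N:9]=[N+:6]=[N-:2])=[N:8]\C1CCCC1>>C[c:5]1[n:9][n:6][n:2][n:8]1C1CCCC1`.

As drawn, from left to right, this step is an azide-tetrazole ring closure.

Reading the drawing first: C5 carries the methyl group, a double bond to N8 and the azide chain, which runs N9, N6, N2 with N2 at its open end. N8 carries the cyclopentyl ring. In the open form N6 bears the formal plus and N2 the formal minus. One bond forms as drawn, N8-N2, and none breaks. The product is neutral as drawn, and its new ring has five atoms.

From these structures the forecaster reasoned that the lone pair on N8 would attack N2. It reasoned that the azide chain would bend as its double bonds shifted into the ring. The forecaster argued that the azide would already stand on the lone-pair side of N8, so that no isomerization about the double bond should be needed. The forecaster expected the lone pair to be well aligned and the azide end to be electrophilic. The forecaster thought that bending the azide out of its straight line would be the main cost. The forecaster concluded that the barrier would come mainly from that bending. The forecaster pictured the forming bond at the transition state as shorter than the nonbonded distance in the open chain and longer than the final ring bond. The forecaster judged that the bending already required would make the transition state central.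

Now the calculation, beginning with the form of the path. The path runs in one stage.

Next, the height of the climb. Barriers are counted from the reactant at its lowest located minimum; unless something else is named they are given in electronic energy, in the gas phase, at ωB97M-V/def2-TZVP//B3LYP-D3(BJ)/def2-SVP. For this closure the calculation has a 13.4 kcal/mol barrier in electronic energy above the reactant at its lowest located minimum at ωB97M-V/def2-TZVP//B3LYP-D3(BJ)/def2-SVP in the gas phase. The blind forecast of 16.0 kcal/mol for the barrier in electronic energy above the reactant at its lowest located minimum at ωB97M-V/def2-TZVP//B3LYP-D3(BJ)/def2-SVP in the gas phase was 2.6 kcal/mol too high.

For the balance of the whole step, the two sides differ by a reaction energy in electronic energy between the separate, relaxed molecules of the two sides at ωB97M-V/def2-TZVP//B3LYP-D3(BJ)/def2-SVP in the gas phase that comes to -23.2 kcal/mol.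

Then the new bond itself. The closed ring has N8-N2 at 1.35 Å at the product end of the path. The optimised structure of the transition state has N8-N2 at 2.19 Å at the transition state. The forecast of 2.00 Å for N8-N2 was 0.19 Å too short.

How far have the bonds come? The bond orders are of Wiberg's kind, in the IAO basis and the charges are IAO charges, at B3LYP-D3(BJ)/def2-SVP. The ring-closing contact comes with an N8-N2 bond order of 0.32 at the transition state, and N8-N2 has covered 23% of the way to its product bond order. The azide chain carries an N6-N2 bond order of 2.20. Around C5 the calculation has an N8-C5 bond order of 1.76 and a C5-N9 bond order of 1.10.

Charges on the two ends of the new bond, each at both points of the path: the first end has a charge of -0.34 e on N8 at the reactant end of the path and a charge of -0.27 e on N8 at the transition state. The other end has a charge of -0.13 e on N2 at the reactant end of the path and a charge of -0.09 e on N2 at the transition state.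

As for where the transition state lies, the blind forecast that the transition state would be central does not hold: this is an early transition state.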